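Two bonds have to be made in `[CH:5]#[N+:1][S-:2].CN(c1ccccc1)[C:4]#[N:9]>>CN(c1ccccc1)[c:4]1[s:2][n:1][cH:5][n:9]1`, C5-N9 and S2-C4, and none has to be broken outright. As drawn, from left to right, this step is a 1,3-dipolar cycloaddition of a nitrile sulfide to a nitrile. The nitrile sulfide reads, from its carbon end, C5, N1, S2: three atoms in a row. C5 is triply bonded to N1, and N1 carries a formal positive charge. S2 carries a formal negative charge and is singly bonded to N1. C5 bears one hydrogen and no other substituent, and S2 bears nothing beyond its link to N1. The nitrile partner has its triple bond between C4 and N9. N9 is the open end of that group and carries no substituent. C4 is attached to an amino nitrogen, and that nitrogen bears a methyl group and a phenyl group, which places both of these groups next to the reacting carbon, one atom away from C4. The phenyl ring is unchanged from the left side of the reaction to the right, as are the methyl group and the amino nitrogen.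

Each end of the nitrile sulfide finds its own atom of the nitrile. C5-N9 forms, joining the carbon end to the nitrile nitrogen. S2-C4 forms, joining the sulfur end to the nitrile carbon. Carbon pairs with nitrogen and sulfur pairs with carbon in this drawn step, and the reverse pairing is absent from it. Three atoms of the nitrile sulfide and two atoms of the nitrile make up the five-membered ring of the product. Going round that ring, the atoms run C4, S2, N1, C5, N9 and back to C4. C5-N1 and N9-C4 both survive as bonds of the ring, each of them drawn as a triple bond in its reactant. The formal charges on N1 and S2 are gone from the drawn product, which is a neutral molecule. In the product, C5 still bears its hydrogen, and C4 still bears the amino nitrogen with its methyl and phenyl groups. How far a bond has come means the share that it has made of its change in Wiberg bond order between the path's two ends; energies are electronic, at B3LYP-D3(BJ)/def2-SVP, in the gas phase, counted from the complex of the two partners. This step's barrier is 14.9 kcal/mol and its reaction energy -51.8 kcal/mol. At the saddle point C5-N9 measures 2.02 Å (bond order 0.32) and S2-C4 measures 2.86 Å (bond order 0.18). 21%: so far, on the mean, the two forming bonds have come at the saddle point; over 55 steps of the class, computed alike, the median is 20%, and the middle eight tenths run from 17% to 22%: this step lies at the upper edge of that span, within a point of its end. Cut in two at their median reaction energy, -51.7 kcal/mol, these steps part so: the more downhill half has its saddle points at a median of 18%, the other half at 21%: in this class the bonds have come less far at the saddle points of the more downhill steps; this step is of the more downhill half. Three classes computed alike, in the order of their median reaction energies, each with that median and with the median of how far the bonds have come at its saddle points: this step's class, 55 steps: -51.7 kcal/mol, 20%; a 1,3-dipolar cycloaddition of an azimine to an alkene, 202 steps: -29.3 kcal/mol, 39%; a 1,3-silyl shift of an allylsilane, 146 steps: +4.1 kcal/mol, 51%. On a next step of this step's class allow for 3 points to either side of the class's median: eight of ten or more of its steps lie within that; less far the more downhill that next step is.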